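Student: What does this step do to its atoms, going from the open chain on the left to the ring on the right?

Tutor: Here is the step as drawn: `CC[C:2](=[O:9])[CH-:3][N+:7]#[C:4]c1c(F)c(F)c(F)c(F)c1F>>CC[c:2]1[o:9][c:4](-c2c(F)c(F)c(F)c(F)c2F)[n:7][cH:3]1`

The step drawn here, read from left to right, is a ring closure of a C-acyl nitrile ylide to an oxazole.

Look at what sits on the reacting atoms. C4, the carbon that takes the new bond, carries a phenyl ring with five fluorines on it and is joined by a triple bond to N7. N7 bears a formal positive charge and has C3 as its other neighbour. C3 is a carbon with one hydrogen and a formal negative charge. Beside it stands C2, a carbonyl carbon that bears an ethyl group and is double-bonded to O9. With its two opposite formal charges on neighbouring atoms, the molecule on the left is neutral overall, and its one ring is the fluorinated one.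

The molecule on the right is an oxazole, a five-membered ring that runs O9, C2, C3, N7, C4 and back to O9, and it holds no formal charge. One new bond stands on this side: C4-O9, which closes the ring. No bond is gone. The other changes lie in how the ring's bonds are written, here with alternating single and double bonds. C2-O9 drops to a single bond. C3-C2 rises to a double bond. C4-N7 drops from a triple to a double bond.

The geometries come from B3LYP-D3(BJ)/def2-SVP and stay the same at both levels; electronic energies in the gas phase are used throughout; reaction energies are differences between the reactant and the product, each at its lowest located minimum.

From B3LYP-D3(BJ)/def2-SVP to B3LYP-D3(BJ)/def2-TZVP this step's reaction energy goes from -38.4 kcal/mol to -36.7 kcal/mol: the reaction energy shifts by +1.7 kcal/mol.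

For this class (54 counted steps), shifts run from +1.6 kcal/mol to +3.0 kcal/mol in eight cases of ten, with a median of +2.3 kcal/mol; this step is among those counted and lies inside that span.

Given a further step of the class, add 2.3 kcal/mol to the value at B3LYP-D3(BJ)/def2-SVP, and the result estimates that step's reaction energy at B3LYP-D3(BJ)/def2-TZVP, allowing 0.7 kcal/mol (how far that span reaches from its median); it is the shift's spread that the margin measures: how near either level comes to the true value is another matter.

Worked on this step, -38.4 kcal/mol plus 2.3 kcal/mol makes -36.1 kcal/mol, against -36.7 kcal/mol at B3LYP-D3(BJ)/def2-TZVP, a gap of 0.6 kcal/mol, inside the margin; taken over unchanged, the value at B3LYP-D3(BJ)/def2-SVP would lie 1.7 kcal/mol from the one at B3LYP-D3(BJ)/def2-TZVP. This step's reaction energy is better taken from ωB97M-V/def2-TZVP, which on the same geometries gives -47.0 kcal/mol.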